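Which bonds does this step change between formamide and the cyclopropane, and what barrier belongs to it?

Take the groups on the reacting atoms as they stand in the drawing: `N[CH:2]=[O:8].N#C[C:1]1([CH3:9])C[CH2:5]1>>N#C[C:1](C[CH2:5][CH:2](N)[OH:8])=[CH2:9]`.

Sorted by what happens to the bonds, this step stands with steps that start from two molecules, from a public data set, recomputed at one level, in which likewise a carbon-carbon bond forms, a hydrogen-oxygen bond forms, a carbon-carbon bond breaks, a carbon-hydrogen bond breaks, a carbon-carbon single bond becomes a double bond and a carbon-oxygen double bond becomes a single bond. The sorting looks at the changing bonds and at which of them share an atom, at nothing beyond in the molecules; the members hold up to 10 non-hydrogen atoms.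

One molecule is formamide: C2 carries an amino group and one hydrogen, and it is double-bonded to O8. The other is a cyclopropane whose three ring carbons are C1, C5 and one unlabelled methylene. C1 carries a cyano group and a methyl group, whose carbon is C9, and H9 is one of the three hydrogens on C9. C5 is a ring methylene next to C1.

In the step the ring bond C5-C1 breaks, and C2-C5 forms as a new bond. C9-H9 breaks, and O8-H9 forms. C1-C9 rises to a double bond, and C2-O8 drops to a single bond. At the saddle point C2, C5, C1, C9, H9 and O8 form a ring of six atoms. The product is an open chain with no three-membered ring: C2 bears a hydroxyl group beside its amino group, and C9 is a methylene end on C1.

The two barriers are taken from the separated molecules; one level serves throughout, B3LYP-D3(BJ)/def2-SVP in the gas phase, for geometries and harmonic frequencies too; in this class two molecules meet at the saddle point. The energy that vibrations keep at absolute zero, the zero-point energy, differs between starting point and saddle point: that difference is added to the electronic barrier. -2.2 kcal/mol: that is the correction of this step, whose barrier is 61.7 kcal/mol in electronic energy and 59.5 kcal/mol with zero-point energy. Counted over 48 of the class's steps, the correction has a median of -2.1 kcal/mol; the middle four fifths reach from -3.6 kcal/mol to -0.9 kcal/mol; the step told here lies inside that range. With 2.1 kcal/mol taken off, the electronic barrier met the barrier with zero-point energy within 1.5 kcal/mol in at least four of five counted steps; the same serves for a further step of the class. Applied here the rule yields 59.6 kcal/mol, the calculation 59.5 kcal/mol; that leaves 0.1 kcal/mol, which is inside the margin.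

How often such an estimate holds was counted on some computed cases of the class; for further cases it may hold less often.

On the same geometries the more reliable ωB97M-V/def2-TZVP gives this step an electronic barrier of 72.4 kcal/mol.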